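On seeing `C[CH2:7][C:4](=O)O.[H]/N=[CH:9]\[NH2:3]>>[H]/N=[CH:9]\[CH2:7]C.O=[C:4](O)[NH2:3]`, the forecaster thought of a four-center exchange of bonds. I follow that thought, but I read the drawing for myself. Partner A is `C[CH2:7][C:4](=O)O`, which bears C4 and C7, and partner B is `[H]/N=[CH:9]\[NH2:3]`, which bears N3 and C9. C4 carries a doubly bonded oxygen and a hydroxyl oxygen, and C7 is its methylene neighbour, with a methyl group on it. C9 carries N3 as an amino group, and it carries a second nitrogen through a double bond. Two bonds must break: C7-C4 and N3-C9. Two bonds must form: C4-N3 and C7-C9. So C4 trades C7 for N3, and C9 trades N3 for C7. The atoms C4, N3, C9 and C7 make up the ring of the transition state. That ring has four atoms, and I keep it in front of me.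

The forecaster reasoned that this swap would suffer from poor overlap in a four-membered ring. The forecaster argued that a strong carbon-carbon bond would have to stretch ahead of any real new bonding. The forecaster judged that C4 should be somewhat open to N3, but that C7 would leave with no stabilisation of its own. The forecaster expected C4-N3 to be still long at the transition state. The forecaster expected N3-C9 to be stretched only moderately beyond a normal single bond. The forecaster reasoned that the bond balance would be roughly even, with one carbon-carbon bond and one carbon-nitrogen bond lost and one of each gained. The forecaster concluded that the transition state should stand near the middle of the path. The forecaster concluded that the barrier would put any thermal reaction out of reach.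

I leave the forecast there and go to the calculation, one question at a time. Geometry comes first, and I start with the carbon-nitrogen bond that forms on C4. I fix its end point: a C4-N3 distance of 1.35 Å at the product end of the path. The saddle point itself has a C4-N3 distance of 1.48 Å at the transition state. The forecast of 2.00 Å for C4-N3 is 0.52 Å longer than the calculated value.

Now the bond that must break on N3. The path opens with an N3-C9 distance of 1.37 Å at the reactant end of the path. The optimised structure then has an N3-C9 distance of 1.57 Å at the transition state. For N3-C9, the forecast of 1.85 Å for N3-C9 is 0.28 Å longer than the calculated value.

Two bonds remain, and both sit on C7. The path opens with a C7-C4 distance of 1.51 Å at the reactant end of the path, and the saddle point has a C7-C4 distance of 2.33 Å at the transition state. The new bond shows a C7-C9 distance of 2.18 Å, and it ends with a C7-C9 distance of 1.51 Å at the product end of the path.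

Distances give me the shape, so I move on to bonding. By bond order is meant the Wiberg bond order in the IAO basis, by charge the IAO charge, at B3LYP-D3(BJ)/def2-SVP. I compare the two bonds on each side of the ring. The bond order of C7-C9 at the transition state, 0.37, is smaller than that of C4-N3, 0.84. The bond order of N3-C9 at the transition state, 0.76, is larger than that of C7-C4, 0.24.

I want the progress of each bond now. C4-N3 stands at 68% of its change in bond order at the transition state, and C7-C9 stands at 36% of its change in bond order. C7-C4 stands at 76% of its change in bond order, and N3-C9 stands at 36% of its change in bond order. On average the four forming and breaking bonds stand at 54% of their change in bond order, with a synchronicity of 0.78 at the transition state. On the place of the saddle point along the path, the blind forecast that the transition state would be central holds: this is a central transition state.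

I settle the sequence next. The path has a single stage. Along the path C4-N3 changes before C7-C9, and along the path C4-N3 changes before N3-C9. Along the path C7-C9 and N3-C9 change together.

Charge is my next check, atom by atom. N3 goes from a charge of -0.50 e on N3 at the reactant end of the path to a charge of -0.27 e on N3 at the transition state. C7 goes from a charge of -0.28 e on C7 at the reactant end of the path to a charge of -0.44 e on C7 at the transition state. Between the two molecules, partner A has taken up 0.26 e of charge at the transition state, and partner B has given up 0.26 e of charge at the transition state.

Now I need the price of all this. Energies are given in electronic energy at ωB97M-V/def2-TZVP//B3LYP-D3(BJ)/def2-SVP in the gas phase, unless something else is named, and a barrier is counted from the complex of the two partners. I begin with the shapes that the two molecules must take. The 92.9 kcal/mol of electronic energy to distort partner A, the 24.1 kcal/mol of electronic energy to distort partner B and the electronic interaction energy of -30.5 kcal/mol between them add up to the barrier of 86.5 kcal/mol in electronic energy above the separated molecules at B3LYP-D3(BJ)/def2-SVP in the gas phase. I also want the balance across the step. The two ends of the path differ by a reaction energy in electronic energy between the minima at the two ends of the path at ωB97M-V/def2-TZVP//B3LYP-D3(BJ)/def2-SVP in the gas phase that comes to -6.7 kcal/mol.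

One number is left, the one I set out for. The step costs a 99.5 kcal/mol barrier in electronic energy above the complex of the two partners at ωB97M-V/def2-TZVP//B3LYP-D3(BJ)/def2-SVP in the gas phase. Concerning the height, the blind forecast of 76.0 kcal/mol for the barrier in electronic energy above the complex of the two partners at ωB97M-V/def2-TZVP//B3LYP-D3(BJ)/def2-SVP in the gas phase lies 23.5 kcal/mol under the calculated value.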